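`CS[C:1](=[S:5])[O:2][C@@H:6](C)[CH2:7]C#N`

Start with the drawing. The thione carbon C1 carries a methylthio group, the sulfur S5 and the oxygen O2. O2 links to C6, a stereocentre bearing a methyl group and one hydrogen. Next door stands C7, which carries the cyano group and two hydrogens, one of them named H7. The step as drawn is `CS[C:1](=[S:5])[O:2][C@@H:6](C)[CH2:7]C#N>>CS[C:1]([SH:5])=[O:2].C/[CH:6]=[CH:7]/C#N`.

The step drawn here, read from left to right, is a Chugaev elimination.

Reading the two sides, H7-S5 forms, H7-C7 breaks and C6-O2 breaks, with the reacting atoms in a ring of six atoms at the transition state. C7-C6 rises to a double bond, O2-C1 rises to a double bond, and C1-S5 drops to a single bond. On the right of the arrow, C1 holds the methylthio group, the sulfur S5 with the former H7 on it, and O2 as a carbonyl oxygen. The alkene has the methyl group on C6 and the cyano group on C7, trans as drawn.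

From the structures one would expect one smooth motion around the ring, with no charged intermediate. The forecaster thought the thione sulfur would be a willing acceptor of the hydrogen. The forecaster reasoned that the cyano group would steady the negative charge building on C7 as H7 leaves. It also expected the conjugated alkene to trim the climb compared with a xanthate lacking that group. For the overall balance, the forecaster judged that the new carbon-oxygen double bond and the conjugated nitrile would help, while the lost sigma bonds would cost. It expected the reaction energy to end close to even, tipped toward the cost side.

How high is the climb? For the energies from here on, barriers are counted from the reactant at its lowest located minimum; unless something else is named they are given in electronic energy, in the gas phase, at ωB97M-V/def2-TZVP//B3LYP-D3(BJ)/def2-SVP. The calculation puts the saddle point at a 42.1 kcal/mol barrier in electronic energy above the reactant at its lowest located minimum at ωB97M-V/def2-TZVP//B3LYP-D3(BJ)/def2-SVP in the gas phase. On that barrier, the blind forecast of 33.0 kcal/mol for the barrier in electronic energy above the reactant at its lowest located minimum at ωB97M-V/def2-TZVP//B3LYP-D3(BJ)/def2-SVP in the gas phase came out 9.1 kcal/mol too low.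

Now change the method alone.

On the geometries optimised at B3LYP-D3(BJ)/def2-SVP, the saddle point's and those of the minima on both sides, the barrier in electronic energy above the reactant at its lowest located minimum in the gas phase comes to 36.0 kcal/mol at B3LYP-D3(BJ)/def2-SVP, 37.3 kcal/mol at B3LYP/6-31G(d), 43.2 kcal/mol at M06-2X/6-311+G(d,p), 43.9 kcal/mol at M06-2X/def2-TZVP and 42.1 kcal/mol at ωB97M-V/def2-TZVP.

Three of these moves are worth writing down one by one. Going from B3LYP-D3(BJ)/def2-SVP to B3LYP/6-31G(d)//B3LYP-D3(BJ)/def2-SVP, in electronic energy in the gas phase, raises the barrier, counted from the reactant at its lowest located minimum, by 1.3 kcal/mol. Next, going from B3LYP-D3(BJ)/def2-SVP to M06-2X/6-311+G(d,p)//B3LYP-D3(BJ)/def2-SVP, in electronic energy in the gas phase, raises the barrier, counted from the reactant at its lowest located minimum, by 7.2 kcal/mol. Then, going from B3LYP-D3(BJ)/def2-SVP to M06-2X/def2-TZVP//B3LYP-D3(BJ)/def2-SVP, in electronic energy in the gas phase, raises the barrier, counted from the reactant at its lowest located minimum, by 7.9 kcal/mol.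

Last comes the surrounding medium. Going from the gas phase to a conductor-like polarizable continuum model of acetonitrile at B3LYP-D3(BJ)/def2-SVP, in electronic energy, lowers the barrier, counted from the reactant at its lowest located minimum, by 1.9 kcal/mol. Alongside it, going from the gas phase to the SMD (solvation model based on density) continuum model of acetonitrile at B3LYP-D3(BJ)/def2-SVP, in electronic energy, lowers the barrier, counted from the reactant at its lowest located minimum, by 1.9 kcal/mol. For the other solvent, going from the gas phase to a conductor-like polarizable continuum model of toluene at B3LYP-D3(BJ)/def2-SVP, in electronic energy, moves the barrier, counted from the reactant at its lowest located minimum, by 1.0 kcal/mol, which counts as about the same. Beside that, going from the gas phase to the SMD (solvation model based on density) continuum model of toluene at B3LYP-D3(BJ)/def2-SVP, in electronic energy, moves the barrier, counted from the reactant at its lowest located minimum, by 0.9 kcal/mol, which counts as about the same.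

That leaves where the step leads. The step has a reaction energy of -0.2 kcal/mol in electronic energy between the minima at the two ends of the path at B3LYP-D3(BJ)/def2-SVP in the gas phase. It also has a reaction energy of 1.8 kcal/mol in electronic energy between the minima at the two ends of the path at ωB97M-V/def2-TZVP//B3LYP-D3(BJ)/def2-SVP in the gas phase. The calculation adds a reaction energy of 12.4 kcal/mol in electronic energy between the separate, relaxed molecules of the two sides at ωB97M-V/def2-TZVP//B3LYP-D3(BJ)/def2-SVP in the gas phase. The blind forecast of 3.0 kcal/mol for the reaction energy in electronic energy between the separate, relaxed molecules of the two sides at ωB97M-V/def2-TZVP//B3LYP-D3(BJ)/def2-SVP in the gas phase came out 9.4 kcal/mol too low.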